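Let us begin with the bonds to make and to break, reading them from the step we have on the board: `C/[N+:4]([CH2-:8])=[CH:2]/c1ccc([N+](=O)[O-])cc1.Cl[C:7]#[CH:5]>>C[N:4]1[CH2:8][C:7](Cl)=[CH:5][C@H:2]1c1ccc([N+](=O)[O-])cc1`. C2-C5 forms and C8-C7 forms. Nothing is drawn as breaking outright. C5-C7 is drawn triple on the left and double on the right, and C2-N4 goes from double to single. The product carries a ring of five atoms.

The step drawn here, read from left to right, is a 1,3-dipolar cycloaddition of an azomethine ylide to an alkyne.

Now, how high is the barrier of this step? Which kind of energy do we quote it in, and from which zero do we count it? Let us fix our reading before we write anything down: unless the sentence names something else, read every energy as electronic energy at ωB97M-V/def2-TZVP on geometries from B3LYP-D3(BJ)/def2-SVP in the gas phase and every barrier as measured from the separated molecules. On that reading, the saddle point of this step stands at a barrier of 2.3 kcal/mol in electronic energy above the separated molecules at ωB97M-V/def2-TZVP//B3LYP-D3(BJ)/def2-SVP in the gas phase.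

We go through the kinds of energy one at a time. Zero-point energy is the vibrational energy that a molecule keeps even in its lowest state. With that term included, the saddle point stands at a barrier of 3.0 kcal/mol in electronic energy with zero-point energy above the separated molecules at ωB97M-V/def2-TZVP//B3LYP-D3(BJ)/def2-SVP in the gas phase. Enthalpy is next on the board, and there we write a barrier of 2.5 kcal/mol in enthalpy above the separated molecules at ωB97M-V/def2-TZVP//B3LYP-D3(BJ)/def2-SVP in the gas phase. Turning to free energy, the calculation arrives at a barrier of 13.8 kcal/mol in free energy (harmonic, 1 atm) above the separated molecules at ωB97M-V/def2-TZVP//B3LYP-D3(BJ)/def2-SVP in the gas phase. We can also watch this move at the geometry level itself: at B3LYP-D3(BJ)/def2-SVP in the gas phase, free energy (harmonic, 1 atm) in place of electronic energy raises the barrier, counted from the separated molecules, by 11.5 kcal/mol. Let us take up the treatment of the low modes, which brings us to a barrier of 14.5 kcal/mol in free energy (low modes after Grimme, 1 atm) above the separated molecules at ωB97M-V/def2-TZVP//B3LYP-D3(BJ)/def2-SVP in the gas phase. Then comes the standard state, where the harmonic treatment has a barrier of 11.9 kcal/mol in free energy (harmonic, 1 M) above the separated molecules at ωB97M-V/def2-TZVP//B3LYP-D3(BJ)/def2-SVP in the gas phase. Beside it we write the low-mode treatment, with a barrier of 12.6 kcal/mol in free energy (low modes after Grimme, 1 M) above the separated molecules at ωB97M-V/def2-TZVP//B3LYP-D3(BJ)/def2-SVP in the gas phase.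

So where does the count start? Up to here our zero has been the separated molecules. The two partners also form a complex, a minimum of its own, and from there the saddle point stands at a barrier of 6.7 kcal/mol in electronic energy above the complex of the two partners at ωB97M-V/def2-TZVP//B3LYP-D3(BJ)/def2-SVP in the gas phase. Staying with that complex, the free-energy column has a barrier of 9.4 kcal/mol in free energy (harmonic, 1 M) above the complex of the two partners at ωB97M-V/def2-TZVP//B3LYP-D3(BJ)/def2-SVP in the gas phase. Let us see how far apart the two zeros lie: counted from the complex of the two partners the barrier in electronic energy at B3LYP-D3(BJ)/def2-SVP in the gas phase is 5.9 kcal/mol higher than counted from the separated molecules. Keep basis-set superposition in mind: with a double-zeta basis, partners that sit close use each other's basis functions, so the complex and the saddle point both come out a few kcal/mol too low relative to the separated molecules.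

Where does the step lead? The step ends with a -86.3 kcal/mol reaction energy in electronic energy between the minima at the two ends of the path at ωB97M-V/def2-TZVP//B3LYP-D3(BJ)/def2-SVP in the gas phase. The geometry level shows a -79.0 kcal/mol reaction energy in electronic energy between the minima at the two ends of the path at B3LYP-D3(BJ)/def2-SVP in the gas phase.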